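Look at the step: `[RhH2+:6]<-1<-2(<-[CH:5](=[CH2:1]2)C[C@H]2[C@H](n3ccc([nH]c3=O)=O)O[C@H](CO)C2)(<-[OH]C)<-[P:4](C)(C)CCC[P:3]1(C)C>>[RhH+:6]<-1([C@H:5]([CH3:1])C[C@@H]2C[C@@H](CO)O[C@H]2n2c(=O)[nH]c(=O)cc2)(<-[P:3](CCC[P:4]1(C)C)(C)C)<-[OH]C`

Begin at the far end of the structure, with the uracil ring. Its ring nitrogen is bonded to a carbon of a sugar-like ring, and that ring also carries a hydroxymethyl group on its far side. Walk on from the carbon next to the one holding the uracil: a methylene leads to C5, and C5 carries a double bond to the end carbon C1. Both C5 and C1 lean side-on toward the metal. An arrow shows a ligand atom that lends electrons to the metal, and neighbouring carbons with arrows are held side-on as one unit. What do you find on the metal? At the start Rh6 holds bis(dimethylphosphino)propane and methanol. P3 and P4 sit at the ends of the propane chain, each with its methyl groups, and Rh6 also holds H6 and a further hydride. The system is a singly charged cation, taken without a counterion. What is about to move? What happens here is a hydride shift from a cationic rhodium dihydride to the end carbon of a bound alkene. At the start the alkene is already lined up with the bond from Rh6 to H6. OrbMol v2 (a neural network potential) yielded both energies and geometries.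

A forecaster was given the kind of step, the drawing and a short note on the start, and no number. The forecaster reasoned that little reorganisation was needed, and that the compact, electron-rich donors P3 and P4 made the hydrides hydridic and easy to release, especially if H6 lay opposite a phosphorus. The positive charge, it thought, kept the alkene electrophilic and drew H6 toward the unhindered carbon C1 while C5 tightened onto Rh6, giving a branched secondary alkyl. The sugar-like ring and uracil arm sat away from the metal behind a methylene spacer, so they were judged to cost little, and the propane backbone seemed flexible enough to follow. Such insertions being facile, it foresaw a low barrier, with a small cost for the secondary alkyl and the lost side-on hold. It also foresaw a moderately exothermic step, trading a metal-hydrogen bond and a side-on hold for a carbon-hydrogen bond and a metal-alkyl bond, with the opened coordination gap partly repaid by a weak contact or the methanol. The saddle point, it decided, came early to middling, with the bond to H6 somewhat stretched.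

Now turn to the calculation. OrbMol v2 was fitted to ωB97M-V/def2-TZVPD; a small network trained at that level on like steps corrected the electronic energies. Take the energy profile next. The scale is gas-phase electronic energy, from the starting form. From there you face a climb of 3.9 kcal/mol to the saddle point. One starting conformer underlies the barrier. The guess of 6.0 kcal/mol for the barrier came out 2.1 kcal/mol too high. Zero-point energy is missing from the electronic energies, while a hydrogen moves in this step. What lies beyond the saddle point? The second minimum sits 1.6 kcal/mol below the first, and that leaves a barrier of 5.5 kcal/mol for the way back. The guess for the end minus the start, -9.0 kcal/mol, came out 7.4 kcal/mol too low.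

Now follow the atoms. C1-H6 forms, and Rh6-H6 and Rh6-C1 pass into an agostic contact. At the end C1-H6 measures 1.18 Å, and the saddle-point length of C1-H6 is left out, as the method fixes it less well. How far does H6 drift from the metal? Rh6-H6 passes from 1.57 Å at the start to 1.62 Å in the transition structure and to 1.86 Å at the end. The guess of 1.70 Å for Rh6-H6 at the transition state was 0.08 Å too long. At the transition state Rh6-C1 reads 2.24 Å; it is 2.27 Å at the start and 2.32 Å at the end, and though it is not drawn, at the end H6 and C1 are still held by Rh6, an agostic contact. What of the rest of the frame? C5-C1 reads 1.42 Å in the transition state, against 1.37 Å at the start and 1.50 Å at the end. Rh6-C5 passes from 2.15 Å at the transition state to 2.06 Å at the end. Rh6-P4 passes from 2.38 Å at the start to 2.33 Å at the transition state and to 2.23 Å at the end. Rh6-P3 comes to 2.31 Å at the saddle, against 2.26 Å at the start and 2.36 Å at the end.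

Keep the limits of all this in view. Forms with the ligands rearranged were not computed. Just this one step of the cycle was calculated.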